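The forecaster could see the two structures, the list of bonds that change, the level and the medium, and it could see no number of the calculation. The reaction as drawn is `C=[CH:1][N:4]=O.[H]/[N:9]=[CH:3]/N>>C=[CH:1][NH:9][CH:3](N)[N:4]=O`. Partner A is `[H]/[N:9]=[CH:3]/N`, which bears C3 and N9, and partner B is `C=[CH:1][N:4]=O`, which bears C1 and N4.

What do the structures show? C3 carries the amino group and is double-bonded to N9. C1 is the inner carbon of the vinyl group and carries N4, the nitrogen of the nitroso group. In the same step C3-N4 and N9-C1 form, C1-N4 breaks, and C3-N9 drops to a single bond. C1, N4, C3 and N9 thus make up a ring of four atoms at the transition state.

What did the forecaster make of this? The forecaster reasoned that a strong single bond would have to break with poor overlap at the corners of the small ring. It reasoned that N9 would be a decent nucleophile toward C1. It also thought that C3 with its two nitrogens would accept N4. Such help should moderate the cost only somewhat, because a new saturated centre would form at C3 and the delocalisation over the two nitrogens would be lost. The forecaster guessed a figure for the barrier from these considerations.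

What should the saddle point look like? The forecaster expected the breaking C1-N4 bond to be stretched and the forming C3-N4 bond to be of similar length. It expected all three bond changes to have come about equally far, and it judged the transition state central.

How far apart are C3 and N4 at the saddle point? The path ends with a C3-N4 distance of 1.55 Å at the product end of the path. The optimised saddle point has a C3-N4 distance of 1.98 Å at the transition state. The forecast of 1.95 Å for C3-N4 was 0.03 Å too short, which counts as a hit.

What happens to the bond that breaks? The path opens with a C1-N4 distance of 1.42 Å at the reactant end of the path. The saddle point stretches this contact to a C1-N4 distance of 1.83 Å at the transition state. The forecast of 1.95 Å for C1-N4 was 0.12 Å too long, which counts as a hit.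

And the contact between N9 and C1? Here the calculation has an N9-C1 distance of 1.78 Å and then an N9-C1 distance of 1.39 Å at the product end of the path. Side by side, C1-N4 at the transition state, 1.83 Å, is longer than N9-C1, 1.78 Å.

How far has each bond come? By bond order is meant the Wiberg bond order in the IAO basis, by charge the IAO charge, at B3LYP-D3(BJ)/def2-SVP. The saddle point carries C3-N4 with a bond order of 0.40 at the transition state, N9-C1 with a bond order of 0.59 and C1-N4 with a bond order of 0.57. The drawn double bond stands with C3-N9 with a bond order of 1.25. Measured against the ends of the path, C3-N4 has covered 46% of the way to its product bond order, and N9-C1 has covered 51% of the way to its product bond order. For the breaking bond, C1-N4 has covered 49% of the way to its product bond order. On average the three forming and breaking bonds stand at 49% of their change in bond order. The blind forecast that the transition state would be central holds: the saddle point is central.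

Does the change run as one event? Along the path the bonds change in one stage, and along the path N9-C1 and C3-N4 change together. The step has a synchronicity of 0.97 at the transition state.

Does charge pass between the partners? Partner A has given up 0.16 e of charge at the transition state, and partner B has taken up 0.16 e of charge at the transition state. Atom by atom, the path opens with N9 with a charge of -0.54 e at the reactant end of the path and arrives at N9 with a charge of -0.38 e at the transition state.

What does the step cost? The level is ωB97M-V/def2-TZVP//B3LYP-D3(BJ)/def2-SVP in the gas phase and the energies are given in electronic energy, unless something else is named; a barrier is counted from the complex of the two partners. Between its two ends the step comes with a -1.6 kcal/mol reaction energy in electronic energy between the minima at the two ends of the path at ωB97M-V/def2-TZVP//B3LYP-D3(BJ)/def2-SVP in the gas phase.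

What goes into reaching the saddle point? Both partners have to change shape. The electronic distortion energy of partner A at B3LYP-D3(BJ)/def2-SVP in the gas phase, 10.3 kcal/mol, is smaller than that of partner B, 29.9 kcal/mol. In place, the pair shows an electronic interaction energy of 7.3 kcal/mol between the two distorted partners at the transition state at B3LYP-D3(BJ)/def2-SVP in the gas phase.

How high is the barrier from the complex? Keeping the structures of the saddle point and of the minima on both sides as B3LYP-D3(BJ)/def2-SVP gave them, the barrier in electronic energy above the complex of the two partners in the gas phase is 59.1 kcal/mol at B3LYP-D3(BJ)/def2-SVP, 62.2 kcal/mol at M06-2X/def2-TZVP and 63.4 kcal/mol at ωB97M-V/def2-TZVP. The blind forecast of 42.0 kcal/mol for the barrier in electronic energy above the complex of the two partners at ωB97M-V/def2-TZVP//B3LYP-D3(BJ)/def2-SVP in the gas phase was 21.4 kcal/mol too low.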